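The forecaster had the drawing of the step, the bonds that change, the level and the medium, and it had no computed number at all. The drawing is this: `c12c(c(ns2)-c2n[c:7]([c:3]([CH2:9])s2)-c2ccc(cc2)OC)cccc1.[CH2:2]=[CH:6]C#N>>[CH2:2]([CH2:9][c:3]1sc(-c2nsc3ccccc23)n[c:7]1-c1ccc(cc1)OC)[CH:6]C#N`. What happens here is an addition of a carbon radical to an alkene with an acceptor group.

Look at the substrate. Its C9 is a methylene end on C3 of a five-membered ring that holds sulfur and nitrogen. The neighbouring ring carbon C7 carries a para-methoxyphenyl group, and the ring carbon between nitrogen and sulfur carries a benzisothiazolyl group. In the acrylonitrile, C2 is the terminal carbon and C6 carries the cyano group. One new bond forms, C9-C2, and none breaks as drawn. In the reactant the unpaired electron sits on C9; in the product it sits on C6.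

From those structures the forecaster reasoned that the radical at C9 was of the benzylic type. It reasoned that the spin would spread into the ring and on to the two aromatic neighbours. The forecaster expected that spreading to be lost on addition, so the step should be only moderately exothermic and slower than addition by a simple alkyl radical. The cyano group was expected to help at C6 and in the acceptor orbital of the alkene. The forecaster thought the fairly electron-rich radical should gain some polar stabilization at the saddle point. The forecaster pictured acrylonitrile held against the large ring surface before reaction. It argued that part of this binding would have to be given up in the attack geometry, so the barrier should be raised by that loss. The forecaster judged the transition state somewhat early because the step should be only moderately exothermic. It concluded that the forming C9-C2 bond should be long.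

Both geometries and energies were computed with OrbMol v2, a neural network potential. Values are gas-phase electronic energy, counted from the complex of the two partners.

For this addition the calculation returns a barrier that comes to 12.5 kcal/mol. The blind forecast of 12.5 kcal/mol for the barrier came out right to the printed digit. The balance of the step is a -12.8 kcal/mol reaction energy from one end of the path to the other. Only one starting arrangement and conformer of the partners was followed.

Now to the bonds, picture by picture. The carbon-carbon double bond of the acrylonitrile shows C2-C6 at 1.33 Å at the path's reactant end, a C2-C6 distance of 1.37 Å in the transition state and a C2-C6 distance of 1.49 Å at the path's end. On the substrate side, the link between the ring and the methylene carbon shows C3-C9 at 1.36 Å at the start of the path, a C3-C9 distance of 1.41 Å at the saddle and a C3-C9 distance of 1.50 Å at the product end. Inside the five-membered ring, the computed structures have C7-C3 at 1.44 Å at the start of the path, a C7-C3 distance of 1.39 Å at the saddle and a C7-C3 distance of 1.37 Å at the product end.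

That leaves the bond that forms. The optimised product has C9-C2 at 1.55 Å at the path's end. The saddle point has C9-C2 of length 2.15 Å in the transition state. The guess of 2.29 Å for C9-C2 turned out 0.14 Å too long. The potential approximates ωB97M-V with def2-TZVPD.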